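On the left of `C=[CH:7]/[N:2]=[C:3](/O)[NH:4]O>>O[C:3]#[N:2].C=[CH:7][NH:4]O`, a vinyl group sits on N2, a hydroxyl group on C3 and a second hydroxyl group on N4. A carbon-nitrogen bond forms, two carbon-nitrogen bonds break and a carbon-nitrogen double bond becomes a triple bond: this pattern the step shares with the other members of its class, steps that start from one molecule, all from a public data set, all recomputed alike. The class takes in which changing bonds share an atom and leaves out all else in a structure; in size the members go up to 9 non-hydrogen atoms. The reactant is one open-chain molecule. Its core runs from C7 through N2 and C3 to N4, and a double bond joins N2 to C3. C7 is the inner carbon of the vinyl group: it carries one hydrogen, a double bond to a methylene end and its single bond to N2. N2 carries no hydrogen. C3 has three neighbours: N2, N4 and the oxygen of its hydroxyl group. N4, with one hydrogen and its hydroxyl group, is the nitrogen of a hydroxylamine unit. In the step, N4-C7 forms. In the same step C7-N2 breaks, N4-C3 breaks and C3-N2 rises to a triple bond. In the calculation, the reacting atoms at the saddle point form a ring of four atoms, made up of C7, N2, C3 and N4. Two molecules result. One is cyanic acid, `[N:2]#[C:3]O`, where C3 now bears the triple bond to N2 beside its hydroxyl group. The other is `C=[CH:7][NH:4]O`, where N4 now bears the vinyl group through C7, along with its hydrogen and hydroxyl group. Gas phase, electronic energies, barriers from the minimum at the reactant end of the path; the geometries come from B3LYP-D3(BJ)/def2-SVP. At M06-2X/def2-TZVP this step's barrier is 83.2 kcal/mol, at ωB97M-V/def2-TZVP 81.7 kcal/mol: a move by -1.5 kcal/mol. Eight of ten of the 36 steps of its class computed alike show a move between -2.0 kcal/mol and -0.4 kcal/mol, with a median of -1.3 kcal/mol: this step lies inside that span. For a next step computed alike expect the barrier at ωB97M-V/def2-TZVP within 0.9 kcal/mol of its barrier at M06-2X/def2-TZVP plus the class's median: the sum lay that near in eight of ten or more of the steps counted. Left as it stands, this step's 83.2 kcal/mol at M06-2X/def2-TZVP lies 1.5 kcal/mol from its barrier at ωB97M-V/def2-TZVP; once the median is added the distance is 0.2 kcal/mol (the sum: 81.9 kcal/mol): within the allowance. This step is itself among the 36 steps counted.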